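As a bench chemist I start with the drawing: `Fc1cc(F)c[c:9]([N+:6]#[C-:5])c1`. It is a benzene ring with two fluorines and an isocyano group. That group is bonded to ring carbon C9 through its nitrogen, N6, and N6 is triply bonded to the end carbon C5, with a formal plus on N6 and a formal minus on C5. The two ring carbons joined to C9 carry hydrogen, and the fluorines sit on the next ring carbons along, one on each side.

The product, `Fc1cc(F)c[c:9]([C:5]#[N:6])c1`, is the same ring with a cyano group, now bonded to C9 through C5, and the formal charges are gone. So the group has turned end for end on the ring: C9-C5 forms and C9-N6 breaks.

The saddle point for this swap and the minima on both sides were optimised at B3LYP-D3(BJ)/def2-SVP, and every other level here is a single point on those geometries. How high is the barrier, and how far does the number differ from level to level? How much energy lies between the two sides?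

Before any numbers, the convention: barriers are counted from the reactant at its lowest located minimum; unless something else is named they are given in electronic energy, in the gas phase, at B3LYP-D3(BJ)/def2-SVP.

Take the shifts in turn. For a change of basis set alone, in electronic energy in the gas phase, the change from B3LYP-D3(BJ)/def2-SVP to B3LYP-D3(BJ)/6-31G(d)//B3LYP-D3(BJ)/def2-SVP lowers the barrier, counted from the reactant at its lowest located minimum, by 3.1 kcal/mol. For a change of both functional and basis set, in electronic energy in the gas phase, the change from B3LYP-D3(BJ)/def2-SVP to PBE0-D3(BJ)/def2-TZVP//B3LYP-D3(BJ)/def2-SVP lowers the barrier, counted from the reactant at its lowest located minimum, by 4.4 kcal/mol. For a third choice of method, in electronic energy in the gas phase, the change from B3LYP-D3(BJ)/def2-SVP to ωB97X-D/def2-TZVP//B3LYP-D3(BJ)/def2-SVP lowers the barrier, counted from the reactant at its lowest located minimum, by 3.2 kcal/mol.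

Now the barriers themselves, level by level: with the saddle point and the minima on both sides kept as optimised at B3LYP-D3(BJ)/def2-SVP, the barrier in electronic energy above the reactant at its lowest located minimum in the gas phase comes to 42.5 kcal/mol at B3LYP-D3(BJ)/def2-SVP, 39.4 kcal/mol at B3LYP-D3(BJ)/6-31G(d), 41.5 kcal/mol at PBE0-D3(BJ)/def2-SVP, 38.1 kcal/mol at PBE0-D3(BJ)/def2-TZVP and 39.3 kcal/mol at ωB97X-D/def2-TZVP.

That leaves the energy between the isocyano compound and the cyano compound. The level of the geometries gives a reaction energy of -19.2 kcal/mol in electronic energy between the separate, relaxed molecules of the two sides at B3LYP-D3(BJ)/def2-SVP in the gas phase. Next comes a reaction energy of -21.1 kcal/mol in electronic energy between the separate, relaxed molecules of the two sides at B3LYP-D3(BJ)/6-31G(d)//B3LYP-D3(BJ)/def2-SVP in the gas phase. Then there is a reaction energy of -19.7 kcal/mol in electronic energy between the separate, relaxed molecules of the two sides at PBE0-D3(BJ)/def2-SVP//B3LYP-D3(BJ)/def2-SVP in the gas phase. After that stands a reaction energy of -20.9 kcal/mol in electronic energy between the separate, relaxed molecules of the two sides at PBE0-D3(BJ)/def2-TZVP//B3LYP-D3(BJ)/def2-SVP in the gas phase. The list closes with a reaction energy of -20.1 kcal/mol in electronic energy between the separate, relaxed molecules of the two sides at ωB97X-D/def2-TZVP//B3LYP-D3(BJ)/def2-SVP in the gas phase.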